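In `C=[CH:3]C.N[N:6](O)[CH:1]=O>>C=[C:3](C)[CH:1]=O.N[NH:6]O`, C3-C1 and H3-N6 have to form, and C3-H3 and N6-C1 have to break. In this step, as in every member of its class, a carbon-carbon bond forms, a hydrogen-nitrogen bond forms, a carbon-hydrogen bond breaks and a carbon-nitrogen bond breaks; the members are steps that start from two molecules, all from a public data set and recomputed here. The class takes in which changing bonds share an atom and leaves out all else in a structure; in size the members go up to 10 non-hydrogen atoms.

One partner is propene, `C=[CH:3]C`, an alkene of three carbons. C3 is its central carbon: it carries a double bond to the terminal methylene carbon, a single bond to the methyl group, and the hydrogen H3. The other partner, `N[N:6](O)[CH:1]=O`, is a substituted hydrazine with three groups on N6: an amino group, a hydroxy group and the formyl carbon C1. C1 bears a hydrogen of its own and a double bond to oxygen. The reacting atoms lie in adjacent pairs, C3 bonded to H3 in propene and N6 bonded to C1 in the hydrazine, and neither molecule carries a formal charge as drawn. At the saddle point, C3, H3, N6 and C1 form a ring of four atoms. The partners exchange a hydrogen for a formyl group. C3 now bears C1 in place of H3: the product `C=[C:3](C)[CH:1]=O` is an unsaturated aldehyde with its formyl and methyl groups on the same alkene carbon. N6 now bears the former H3 in place of C1: the product `N[NH:6]O` is a hydrazine with a hydrogen, an amino group and a hydroxy group on N6.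

Both barriers count from the separated molecules, at B3LYP-D3(BJ)/def2-SVP, with geometries and harmonic frequencies of that level, as ideal gases at 298.15 K and 1 atm each; in this class two molecules meet at the saddle point. Three terms lead from the electronic barrier to the free energy of activation: zero-point energy, thermal enthalpy, and minus the temperature times the entropy, each as a change. This step has an electronic barrier of 59.6 kcal/mol; in free energy it stands at 69.8 kcal/mol: a correction of +10.2 kcal/mol. +12.8 kcal/mol is the entropy term by itself: where two molecules moved and turned freely, one unit does so at the saddle point, and the rest has become vibration. Over 130 counted steps of the class: a median correction of +9.7 kcal/mol, +8.3 kcal/mol to +11.2 kcal/mol for four in five; this step's correction lies inside that range. With only the electronic barrier of a further step in hand: add 9.7 kcal/mol, keep 1.5 kcal/mol as margin; at least four of five counted steps lay inside. Here: 69.3 kcal/mol by the sum, 69.8 kcal/mol by the calculation: 0.5 kcal/mol apart, inside the margin.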